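`Br[C:5]#[N+:9][O-:8].c1ccc(/[CH:4]=[N:3]/C2CC2)cc1`

One position varies in this series: the group on C5. Four groups are tried there: bromo, cyano, chloro and hydrogen. The molecules that carry them are drawn as `[O-:8][N+:9]#[C:5]Br`, `N#C[C:5]#[N+:9][O-:8]`, `[O-:8][N+:9]#[C:5]Cl` and `[CH:5]#[N+:9][O-:8]`. Each is a short linear unit in which C5 is triple-bonded to N9, N9 carries a formal positive charge and O8 a formal negative charge. The other molecule is the same throughout, `[CH:4](=[N:3]\C1CC1)/c1ccccc1`, with a phenyl group on C4, a double bond from C4 to N3, and a cyclopropyl group on N3.

What happens when the two molecules meet? For the bromo member the reaction is drawn as `Br[C:5]#[N+:9][O-:8].c1ccc(/[CH:4]=[N:3]/C2CC2)cc1>>Br[C:5]1=[N:9][O:8][C@H:4](c2ccccc2)[N:3]1C1CC1`. Two bonds form, C5-N3 and O8-C4, and a ring closes through C5, N9, O8, C4 and N3. N3-C4 drops to a single bond. C5-N9 is drawn triple in the reactant and double in the product. Nothing leaves: every atom of both molecules ends up in the one product. The other three members are drawn with the same new bonds, and in all four the reacting atoms form a ring of five atoms at the transition state.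

Where does the difference between the members sit? Each varied group is bonded directly to C5, one of the atoms that takes a new bond. The group stands outside the new ring, as a substituent on it, and stays on C5 from reactant to product. The phenyl group on C4 and the cyclopropyl group on N3 are common to all members. As drawn, the members sort by the atom attached to C5. In the bromo and chloro members it is a halogen atom. In the cyano member it is a carbon atom with a triple bond of its own to a nitrogen atom, and the chain then holds two triple bonds separated by one single bond. In the hydrogen member C5 bears a lone hydrogen atom.

Three questions are open now. How high is the barrier in each member? How far have the new bonds come at the transition state? And which other quantity changes from member to member along with the barrier?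

The barriers come first. From here on, unless something else is named, an energy here is an electronic energy at ωB97M-V/def2-TZVP on geometries from B3LYP-D3(BJ)/def2-SVP in the gas phase and a barrier is counted from the separated molecules. Starting with the bromo and cyano members, the barrier in electronic energy above the separated molecules at ωB97M-V/def2-TZVP//B3LYP-D3(BJ)/def2-SVP in the gas phase for the bromo member, 10.2 kcal/mol, and that for the cyano member, 9.5 kcal/mol, are about the same. Turning to the remaining pair, the barrier in electronic energy above the separated molecules at ωB97M-V/def2-TZVP//B3LYP-D3(BJ)/def2-SVP in the gas phase for the chloro member, 8.6 kcal/mol, is lower than that for the hydrogen member, 13.7 kcal/mol. The spread across the series comes to a range of 5.1 kcal/mol between the lowest and the highest value of the barrier in electronic energy above the separated molecules at ωB97M-V/def2-TZVP//B3LYP-D3(BJ)/def2-SVP in the gas phase in the series. Beside it stands a range of 6.6 kcal/mol between the lowest and the highest value of the barrier in electronic energy above the separated molecules at B3LYP-D3(BJ)/def2-SVP in the gas phase in the series.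

How far along the path does the transition state lie? For what comes next, by bond order is meant the Wiberg bond order in the IAO basis, by charge the IAO charge, at B3LYP-D3(BJ)/def2-SVP. In the calculation, the transition state is early in all four members. Put in terms of the new bonds, on average the two forming bonds stand at 20% of their change in bond order at the transition state of the bromo member, and on average the two forming bonds stand at 22% of their change in bond order at the transition state of the cyano member. For the remaining pair, on average the two forming bonds stand at 19% of their change in bond order at the transition state of the chloro member, and on average the two forming bonds stand at 24% of their change in bond order at the transition state of the hydrogen member.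

Which of the two new bonds has come further? C5-N3 is further along than O8-C4 at the transition state of the bromo member, C5-N3 is further along than O8-C4 at the transition state of the cyano member, and at the transition state of the chloro member, C5-N3 is further along than O8-C4. How evenly do the two bonds change? In rising order of the synchronicity at the transition state: the cyano member, 0.57, and the chloro member, 0.59, and the bromo member, 0.60, about the same; the hydrogen member, 0.66.

Charge is the next quantity to look at, atom by atom, along the unit that carries the varied group. What does O8 carry at the transition state? In rising order of the charge on O8 at the transition state: the chloro member, -0.39 e, and the bromo member, -0.38 e, and the hydrogen member, -0.37 e, about the same; the cyano member, -0.33 e. And C5, the atom that bears the group itself? In rising order of the charge on C5 at the transition state: the hydrogen member, -0.10 e, and the bromo member, -0.08 e, about the same; the chloro member, -0.02 e; the cyano member, 0.02 e. Does the charge on C5 at the transition state go along with the barrier here?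

Among the four members, in every pair that differs in both, the lower barrier in electronic energy above the separated molecules at ωB97M-V/def2-TZVP//B3LYP-D3(BJ)/def2-SVP in the gas phase goes with the more positive charge on C5 at the transition state; in one further pair the barrier differs though that charge does not.

The next comparison takes in the whole reaction, from the separate molecules on one side to the product on the other. How much energy lies between the two sides in each member? In rising order of the reaction energy in electronic energy between the separate, relaxed molecules of the two sides at ωB97M-V/def2-TZVP//B3LYP-D3(BJ)/def2-SVP in the gas phase: the chloro member, -53.0 kcal/mol; the bromo member, -49.9 kcal/mol; the cyano member, -44.3 kcal/mol; the hydrogen member, -42.2 kcal/mol. Does the reaction energy go along with the barrier here?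

Among the four members, in every pair that differs in both, the lower barrier in electronic energy above the separated molecules at ωB97M-V/def2-TZVP//B3LYP-D3(BJ)/def2-SVP in the gas phase goes with the lower reaction energy between the separate, relaxed molecules of the two sides.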